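How high are the barriers when this six-membered ring lets go of carbon dioxide to give the E-alkene and the Z-alkene?

Let us begin with what the two paths share. Each starts from a six-membered ring, and the labels make it easy to walk round: `C[C@@H:3]1[O:1][C:2](=O)[CH2:8][CH:5]=[C:7]1c1ccc(Br)cc1`. O1 is bonded to the carbonyl carbon C2, C2 to the methylene carbon C8, and C8 to C5. C5 is double-bonded to C7, which bears the bromophenyl group. C7 is bonded to C3, which bears the methyl group, and C3 closes the ring back to O1. The partner drawing on the other path is `C[C@H:3]1[O:1][C:2](=O)[CH2:8][CH:5]=[C:7]1c1ccc(Br)cc1`, and the two drawings differ only in the configuration at C3. These are mirror images, and either enantiomer can take either path.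

Now mark the changes on both drawings, as they are identical. Two bonds break, C8-C2 and C3-O1. C8-C5 rises to a double bond, and C7-C3 rises to a double bond. C5-C7 drops to a single bond, and O1-C2 rises to a double bond. No bond forms between atoms that were apart in the ring. Carbon dioxide, `O=C=O`, leaves, and what remains is a diene in which C7 keeps the bromophenyl group and C3 keeps the methyl group.

The paths part at the geometry of the alkene about C7-C3: one ends in the E-alkene, `C=C/C(=C\C)c1ccc(Br)cc1`, and the other in the Z-alkene, `C=C/C(=C/C)c1ccc(Br)cc1`. The bonds are the same and only the geometry differs. Three questions stay open. How far has each breaking bond come at each transition state? How high does each barrier stand? And where do the two transition states differ?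

Before we look at any structure, one convention: bond orders are Wiberg bond orders in the IAO basis and charges are IAO charges, at B3LYP-D3(BJ)/def2-SVP.

Take the E-alkene path first. The optimised structure on this path shows C8-C2 at 1.81 Å and C3-O1 at 2.21 Å at the E-alkene transition state. Which of the two bonds has come further here? At the E-alkene transition state, C8-C2 is less advanced than C3-O1.

Now turn to the Z-alkene path, where the optimised structure shows C8-C2 at 1.76 Å and C3-O1 at 2.21 Å at the Z-alkene transition state. Asking the same question here, we find that at the Z-alkene transition state, C3-O1 is further along than C8-C2. And where on the path do these two structures stand? The transition state is central in both paths.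

Now to the barriers. What follows is electronic energy at ωB97M-V/def2-TZVP on geometries from B3LYP-D3(BJ)/def2-SVP in the gas phase wherever nothing else is named, with each barrier counted from the reactant at its lowest located minimum. Setting the two paths side by side, going from the Z-alkene path to the E-alkene path raises the barrier in electronic energy above the reactant at its lowest located minimum at ωB97M-V/def2-TZVP//B3LYP-D3(BJ)/def2-SVP in the gas phase by 8.1 kcal/mol, from 42.5 kcal/mol to 50.6 kcal/mol. With both barriers in hand, the Z-alkene path is favoured over the E-alkene path, of the paths computed.

What sets the two transition states apart? Take the distance between the carbonyl carbon and the methylene carbon: C8-C2 at the Z-alkene transition state, 1.76 Å, is shorter than that bond at the E-alkene transition state, 1.81 Å. And what of the other breaking bond and the charges on the reacting atoms? The two paths are about the same in the C3-O1 distance, the charge on C8, the charge on C3, the charge on O1 and the charge on C2, all at the transition state.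

Two comparisons remain. How do the products stand against the reactant on each path? The reaction energy in electronic energy between the separate, relaxed molecules of the two sides at ωB97M-V/def2-TZVP//B3LYP-D3(BJ)/def2-SVP in the gas phase on the E-alkene path, 5.0 kcal/mol, is higher than that on the Z-alkene path, 3.6 kcal/mol. And how do the barriers look at the level used for the geometries? The barrier in electronic energy above the reactant at its lowest located minimum at B3LYP-D3(BJ)/def2-SVP in the gas phase on the E-alkene path, 44.7 kcal/mol, is higher than that on the Z-alkene path, 37.2 kcal/mol.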